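What has to change in `Fc1ccc([Se@:7]([CH2:9][CH3:6])=[O:4])cc1>>[CH2:6]=[CH2:9].Fc1ccc([Se:7][OH:4])cc1`, and how high is the barrier of that change?

H6-O4 has to form, while H6-C6 and C9-Se7 have to break. As drawn, from left to right, this step is a selenoxide syn elimination.

Take the reactant, `[CH3:6][CH2:9][Se@:7](=[O:4])c1ccc(F)cc1`, piece by piece. Selenium, labelled Se7, bears three groups as drawn: the oxygen O4 through a double bond, an ethyl group through C9, and a benzene ring through one of its six carbons. Fluorine stands on the ring carbon para to selenium. The ethyl group has two carbons. C9 is its methylene carbon, attached to Se7, and C6 is its methyl end, with three hydrogens, one of which is H6. Neither carbon bears any substituent beyond these. The drawing places no formal charge on any atom.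

Five atoms carry all the changes: H6, O4, Se7, C9 and C6. The fluorine and the ring appear on neither list of bonds that form or break. The hydrogen that is transferred comes from within the molecule and the oxygen that receives it belongs to the same molecule, so the reactant alone is enough for this step, with no second partner drawn on the left. H6 is lost from C6 and taken up by O4. C9 parts from Se7, Se7-O4 drops to a single bond, and C6-C9 rises to a double bond.

One molecule becomes two. The first is ethene, `[CH2:6]=[CH2:9]`, in which C6 and C9 each bear two hydrogens. The second is `[OH:4][Se:7]c1ccc(F)cc1`, in which Se7 bears the ring and O4, and O4 bears the former H6.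

Barriers from the reactant at its lowest located minimum, in electronic energy, in the gas phase, on geometries optimised at B3LYP-D3(BJ)/def2-SVP. At B3LYP/def2-SVP this step's barrier is 18.8 kcal/mol, at B3LYP-D3(BJ)/def2-SVP 19.1 kcal/mol: a move by +0.3 kcal/mol. Over 57 steps of the class, computed alike, that change has a median of +0.7 kcal/mol; its middle eight tenths run from +0.1 kcal/mol to +1.3 kcal/mol: this step lies inside that span. What to allow for on a next step of this class computed alike: 0.6 kcal/mol around the barrier at B3LYP/def2-SVP with the class's median added, as in eight of ten or more of these steps. On this step itself 18.8 kcal/mol with the median added gives 19.5 kcal/mol, 0.4 kcal/mol from the 19.1 kcal/mol at B3LYP-D3(BJ)/def2-SVP: within that allowance; without the median added the miss is 0.3 kcal/mol; this step is one of the 57 steps counted. This step's barrier is better taken from ωB97M-V/def2-TZVP, which on the same geometries gives 26.9 kcal/mol.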